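To get from one side to the other of `COC[C@H:1]([CH:3]=[CH2:5])[O:8][C:2]#[N:7]>>COC/[CH:1]=[CH:3]/[CH2:5][N:7]=[C:2]=[O:8]`, you have to make N7-C5 and break O8-C1. As drawn, from left to right, this step is a [3,3]-sigmatropic rearrangement of an allylic cyanate or thiocyanate to an isocyanate or isothiocyanate.

Start on the left. What does C1 carry? It is a stereocentre with four different things on it: a hydrogen, a methoxymethyl group, the vinyl group made up of C3 and C5, and O8. And what does O8 carry? Its one other partner is C2, and C2 is joined to N7 by a triple bond, so a cyano group sits on that oxygen. Now find the two atoms that have to meet. C5 is the terminal methylene of the vinyl group, and N7 is the terminal nitrogen of the cyano group. The methoxymethyl group takes no part: none of its bonds changes.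

Walk round the atoms involved: C1, C3, C5, then across to N7, C2, O8, and back to C1. At the saddle point these reacting atoms form a ring of six atoms.

What has to happen to the remaining bonds of that circuit? C3-C5 drops to a single bond, and C1-C3 rises to a double bond. On the other side, C2-O8 rises to a double bond, and N7-C2 goes from triple to double.

What is new on the right? C1 now bears one hydrogen, the methoxymethyl group and its double bond to C3, trans as drawn, and the stereocentre is gone. C5 is a methylene bearing N7, and C2 sits between N7 and O8 with a double bond to each.

Electronic energies in the gas phase, barriers from the reactant at its lowest located minimum; both levels on geometries from B3LYP-D3(BJ)/def2-SVP. -1.8 kcal/mol: by so much this step's barrier moves from B3LYP/def2-SVP, 15.1 kcal/mol, to B3LYP-D3(BJ)/def2-SVP, 13.3 kcal/mol. Eight of ten of the 165 steps of its class computed alike show a move between -2.7 kcal/mol and -0.8 kcal/mol, with a median of -1.8 kcal/mol: this step lies inside that span. Add the class's median to a barrier at B3LYP/def2-SVP: in eight of ten or more of these steps the sum lay within 1.0 kcal/mol of the barrier at B3LYP-D3(BJ)/def2-SVP; on a next step of the class allow for as much. Held against this step: the sum, 13.3 kcal/mol, lies 0.0 kcal/mol from the barrier at B3LYP-D3(BJ)/def2-SVP, 13.3 kcal/mol: inside the allowance.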